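The question is where on its path the saddle point of the step drawn below lies, and whether the step stands with the others of its class in that respect. At the reactant end of the path, before any bond has started to change, two separate molecules stand on the left of this scheme: `[CH2:2]=[O+:1][O-:3].CCO[C:8](C)=[CH2:7]>>CCO[C@:8]1(C)[CH2:2][O:1][O:3][CH2:7]1`. The step drawn here, read from left to right, is a 1,3-dipolar cycloaddition of a carbonyl oxide to an alkene.

The first molecule, `[CH2:2]=[O+:1][O-:3]`, is the carbonyl oxide, a chain of three heavy atoms running C2, O1, O3. C2 is a methylene end with two hydrogens, joined to O1 by a double bond as drawn. O1 carries the formal positive charge, and O3, the terminal atom, carries the formal negative charge. The second molecule, `[CH2:7]=[C:8](C)OCC`, is the alkene. Its double bond joins C7, a methylene end with two hydrogens, to C8, which has no hydrogen and carries a methyl group and an ethoxy group, the latter bound through its oxygen.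

Two bonds form, and each of them joins one molecule to the other. C2-C8 forms between the carbon of the carbonyl oxide and the substituted carbon of the alkene. O3-C7 forms between the terminal oxygen and the methylene end of the alkene. Two further bonds change in the same step: C2-O1 drops to a single bond, and C8-C7 drops to a single bond. The two oxygens remain bonded to each other, and the formal charges are gone from the drawn product, `CCOC1(C)COOC1`.

That product is a single molecule with a five-membered ring of three carbons and two oxygens. Going round it from C8, the ring runs through C2, O1, O3 and C7 and back to C8. The methyl and ethoxy groups remain on C8, which now stands between two ring methylene groups, and each of these is bonded to one of the two oxygens.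

Of the four atoms that receive a new bond, C8 is the one that bears any group: the methyl and the ethoxy group both stand there. C2 and C7 bear hydrogens, and O3 bears nothing beyond its bond to O1. The saddle point between the two ends of the path has the exo shape. Endo and exo go by the alkene's methyl group here, and not by its ether group.

Energies are electronic, at B3LYP-D3(BJ)/def2-SVP in the gas phase, counted from the complex of the two partners; how far a bond has come means the share made of its change in Wiberg bond order between the path's two ends. The step has a barrier of 8.6 kcal/mol and a reaction energy of -50.0 kcal/mol. The saddle point in numbers: C2-C8 2.25 Å (bond order 0.29) and O3-C7 2.34 Å (bond order 0.25). There the two forming bonds have come 26% of their way on the mean; in its class, 66 steps computed alike, the median is 21% and eight of ten lie between 17% and 27%: this step lies at the upper edge of that span, within a point of its end. Cut in two at their median reaction energy, -52.5 kcal/mol, these steps part so: the more downhill half has its saddle points at a median of 20%, the other half at 25%: in this class the bonds have come less far at the saddle points of the more downhill steps; this step is of the less downhill half. Beside two other classes computed alike, from the most downhill on, each with its median reaction energy and the median of how far the bonds have come at its saddle points: this step's own class, 66 steps: -52.5 kcal/mol, 21%; 165 steps of the kind a [3,3]-sigmatropic rearrangement of an allylic cyanate or thiocyanate to an isocyanate or isothiocyanate: -29.7 kcal/mol, 38%; 114 steps of the kind a retro-Diels-Alder loss of an alkene from a bicyclooctadiene to an arene: -5.2 kcal/mol, 51%. Eight of ten or more of the steps of this step's class keep within 6 points of its median; allow for as much on a next step of the class; less far the more downhill that next step is.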